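`CN(C)C(=O)[C:6](=[CH2:5])[CH2:9][O:1][S@@:2](C)=O`

C5-S2 has to form and C9-O1 has to break in the reaction `CN(C)C(=O)[C:6](=[CH2:5])[CH2:9][O:1][S@@:2](C)=O>>CN(C)C(=O)[C:6]([CH2:5][S@:2](C)(=O)=[O:1])=[CH2:9]`. The step drawn here, read from left to right, is a [2,3] rearrangement of an allyl sulfinate to an allyl sulfone. On the left stands `[CH2:5]=[C:6]([CH2:9][O:1][S@@:2](C)=O)C(=O)N(C)C`, a sulfinate ester. S2 carries a methyl group, a doubly bonded oxygen and O1, and O1 is tied to the methylene carbon C9. C9 is attached to C6, a carbon with three partners: C9, the carbonyl carbon of a dimethylamide group, and the terminal methylene carbon C5, joined to it by a double bond. Neither end of the three-carbon unit C5, C6, C9 carries a substituent beyond the oxygen at C9, and the dimethylamide group sits on the middle carbon C6, which bears no hydrogen. On the right stands `[CH2:9]=[C:6]([CH2:5][S:2](C)(=O)=[O:1])C(=O)N(C)C`, a sulfone. Its S2 carries a methyl group, two doubly bonded oxygens and C5. C5-S2 is the new bond, and C9-O1 is lost. O1-S2 rises to a double bond. C5-C6 drops to a single bond. C6-C9 rises to a double bond, and C9 is the terminal methylene carbon of the product. The energies are electronic, in the gas phase; the geometries come from B3LYP-D3(BJ)/def2-SVP and stay the same at both levels; by reaction energy is meant the difference between the reactant and the product, each at its lowest located minimum. For this step the calculation gives a reaction energy of -0.5 kcal/mol at B3LYP-D3(BJ)/def2-SVP and of -15.0 kcal/mol at B3LYP-D3(BJ)/def2-TZVP: a shift of -14.5 kcal/mol. In this class, with 97 steps counted, the same change of level shifts the reaction energy by -14.5 kcal/mol in the median, by -15.4 kcal/mol to -13.2 kcal/mol in eight of ten; among those counted, this step lies inside that span. For a further step in this class, the estimate of the reaction energy at B3LYP-D3(BJ)/def2-TZVP is the value at B3LYP-D3(BJ)/def2-SVP less 14.5 kcal/mol, allowing 1.3 kcal/mol (how far the span above reaches from its median); the margin is on the shift between the two levels alone, not on how accurate either level is. Worked on this step, -0.5 kcal/mol less 14.5 kcal/mol makes -15.0 kcal/mol: the value at B3LYP-D3(BJ)/def2-TZVP, to the tenth.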